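`N[C:6]1(O)[C:3](=O)[O:9][CH2:7]1`

Look at the bonds C6-C3, C7-O9, C6-C7 and C3-O9 in `N[C:6]1(O)[C:3](=O)[O:9][CH2:7]1>>N[C:6](O)=[CH2:7].O=[C:3]=[O:9]`: which of them have to be broken, and which have to be made up to double bonds? A carbon-carbon bond breaks, a carbon-oxygen bond breaks, a carbon-carbon single bond becomes a double bond and a carbon-oxygen single bond becomes a double bond: this step and the other members of its class, steps that start from one molecule, taken from two public data sets and computed anew, share this pattern of bonds. In the steps of one class the same bonds change and the same ones share an atom; the members have at most 9 non-hydrogen atoms.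

Take the reactant and walk it with me. What is it? It is a four-membered lactone: the ring runs from C6 to the carbonyl carbon C3, on to the ring oxygen O9, then to the methylene carbon C7 and back to C6. Outside the ring, C3 carries its carbonyl oxygen, and C6 carries an amino group and a hydroxyl group and has no hydrogen. C7 carries two hydrogens.

What has to happen to this ring? You cut it in two places: C6-C3 breaks and C7-O9 breaks. C6-C7 rises to a double bond, and C3-O9 rises to a double bond. At the saddle point the reacting atoms form a ring of four atoms.

And what do you hold at the end? You hold two molecules from one. One is carbon dioxide, with C3 double-bonded to O9 and to its carbonyl oxygen. The other is an enol, whose new double bond joins C6, with its amino and hydroxyl groups, to the methylene end C7.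

Electronic energies in the gas phase, barriers from the minimum at the reactant end of the path; both levels on geometries from B3LYP-D3(BJ)/def2-SVP. 39.9 kcal/mol at B3LYP-D3(BJ)/def2-SVP, 44.2 kcal/mol at ωB97M-V/def2-TZVP: this step's barrier moves by +4.3 kcal/mol between the two. In its class, 99 steps computed alike, the same change comes to +3.8 kcal/mol in the median and to between +1.7 kcal/mol and +5.4 kcal/mol in eight of ten: this step lies inside that span. For a next step computed alike expect the barrier at ωB97M-V/def2-TZVP within 2.1 kcal/mol of its barrier at B3LYP-D3(BJ)/def2-SVP plus the class's median: eight of ten or more of the counted steps lay inside. Left as it stands, this step's 39.9 kcal/mol at B3LYP-D3(BJ)/def2-SVP lies 4.3 kcal/mol from its barrier at ωB97M-V/def2-TZVP; once the median is added the distance is 0.5 kcal/mol (the sum: 43.7 kcal/mol): within the allowance. This step belongs to the 99 steps counted.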